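Exam question: follow the step below from the reactant end to the product end, and state where its transition state lies and how high its barrier is.

The step as drawn is `CC(C)(C)[N+:1](=[CH2:2])[O-:7].C[C:3](C)=[S:9]>>CC(C)(C)[N:1]1[CH2:2][S:9][C:3](C)(C)[O:7]1`. The step drawn here, read from left to right, is a 1,3-dipolar cycloaddition of a nitrone to a thiocarbonyl group.

Take the reactant end. The nitrone `CC(C)(C)[N+:1](=[CH2:2])[O-:7]` holds a chain of three atoms: C2, N1 and O7. N1 sits in the middle and carries the tert-butyl group, with a double bond to the methylene carbon C2 and a single bond to O7. The partner `C[C:3](C)=[S:9]` holds a unit of two atoms: C3, which carries two methyl groups, and S9, joined to it by a double bond. C2 and O7 are the two ends of the chain, and C3 and S9 are the two ends of the double bond.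

Charges are IAO charges and bond orders are Wiberg bond orders in the IAO basis.

Now read the product side of the drawing against this. Two bonds form, C2-S9 and O7-C3. C2-N1 drops to a single bond, and S9-C3 drops to a single bond. N1, C2, S9, C3 and O7 make a ring of five atoms, and the formal charges drawn on N1 and O7 are gone. In that ring C3 holds O7, S9 and its two methyl groups, C2 stands between N1 and S9, and N1 keeps the tert-butyl group.

The drawing gives no energies, and those come next. For the path itself, unless something else is named, an energy here is an electronic energy at B3LYP-D3(BJ)/def2-SVP in the gas phase and a barrier is counted from the complex of the two partners.

The pairs of atoms to watch are C2 with S9 and O7 with C3. Once 1% of the stretch of the path in which the bonds change lies behind, the electronic energy at B3LYP-D3(BJ)/def2-SVP in the gas phase has come to 0.8 kcal/mol above the complex of the two partners; C2-S9 measures 2.98 Å (bond order 0.07), O7-C3 measures 2.54 Å (0.08).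

Where does the transition state lie? The transition state lies at 52% of the stretch of the path in which the bonds change.

How high is the barrier there? The calculation gives a barrier of 4.4 kcal/mol at B3LYP-D3(BJ)/def2-SVP in the gas phase, in electronic energy, above the complex of the two partners. Beside it stands a barrier of 6.1 kcal/mol at ωB97M-V/def2-TZVP//B3LYP-D3(BJ)/def2-SVP in the gas phase, in electronic energy, above the complex of the two partners.

How far have the two forming bonds come at that point? The two forming bonds have made 39% of their change in bond order at the transition state, on average: by that measure (under 40% early, over 60% late) it is early; where it lies on the way, in per cent of the stretch, is another measure. The path runs in one stage.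

Now look at C2-S9 and O7-C3 once more. Once 97% of the stretch of the path in which the bonds change lies behind, the electronic energy at B3LYP-D3(BJ)/def2-SVP in the gas phase has come to 10.0 kcal/mol below the complex of the two partners; C2-S9 measures 1.97 Å (bond order 0.86), O7-C3 measures 1.50 Å (0.87).

From the point at 97% of that stretch the energy has 2.8 kcal/mol yet to fall to the minimum at the product end of the path. The step comes out with a reaction energy of -12.8 kcal/mol at B3LYP-D3(BJ)/def2-SVP in the gas phase, in electronic energy, between the minima at the two ends of the path.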